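Which bonds have to be made and broken in `CO[C:6](=[O:4])[N-:1][N+:8]#[C:7]c1cccc(Cl)c1>>CO[c:6]1[o:4][c:7](-c2cccc(Cl)c2)[n:8][n:1]1`, and what barrier does the step carry?

The step drawn here, read from left to right, is a ring closure of an N-acyl nitrile imine to a 1,3,4-oxadiazole. The ring closes through the carbonyl oxygen of the alkoxycarbonyl group on nitrogen, not through that group's alkoxy oxygen.

The one bond to be made is C7-O4, and no bond is broken outright. C6-O4, the carbonyl double bond of the reactant, drops to a single bond. N1-C6, a single bond in the reactant, rises to a double bond. C7-N8 is drawn triple in the reactant and double in the product. The reactant is one open-chain molecule with formal charges on two neighbouring nitrogens: N1 carries the negative charge and N8 the positive one. N1 bears the methoxycarbonyl group through C6, and C6 holds O4 and the methoxy group. C7 stands at the end of the chain and bears a phenyl ring with chlorine in the meta position. The product carries no formal charge and has a new five-membered ring, closed by C7-O4; C7 now bears O4 beside N8 and the chlorophenyl ring.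

The geometries come from B3LYP-D3(BJ)/def2-SVP; the barriers, electronic energies in the gas phase, count from the reactant at its lowest located minimum. This step's barrier is 12.8 kcal/mol at B3LYP/def2-SVP and 11.3 kcal/mol at B3LYP-D3(BJ)/def2-SVP: it moves by -1.5 kcal/mol. That move has a median of -1.1 kcal/mol in its class (102 steps computed alike) and runs from -1.3 kcal/mol to -0.8 kcal/mol in eight of ten: this step lies under the lower end of that span. What to allow for on a next step of this class computed alike: 0.3 kcal/mol around the barrier at B3LYP/def2-SVP with the class's median added, as in eight of ten or more of these steps. Taken as it is, this step's barrier at B3LYP/def2-SVP misses the one at B3LYP-D3(BJ)/def2-SVP by 1.5 kcal/mol; adding the median gives 11.7 kcal/mol and leaves 0.4 kcal/mol: outside the allowance. This step does not belong to the 102 steps counted.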